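Let us begin with what is drawn. The reactant is `N[C:8](=[C:2](O)O)/[CH:5]=[CH:4]/N`. You see a chain of four carbon atoms. C2 at one end carries two hydroxyl groups and is drawn with a double bond to C8. C8 carries an amino group and is joined by a single bond to C5. C5 bears a hydrogen atom and is drawn with a double bond to C4, and C4 at the other end of the chain carries the second amino group.

What does the product ask for? It is `N[C:8]1=[CH:5][C@@H:4](N)[C:2]1(O)O`. The two chain ends are now joined: C2-C4 forms. C2-C8 drops to a single bond, C8-C5 rises to a double bond, and C5-C4 drops to a single bond. At the saddle point the reacting atoms C2, C8, C5 and C4 form a ring of four atoms.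

The saddle point and the minima on both sides of it were optimised at B3LYP-D3(BJ)/def2-SVP, and each other level is a single point on those geometries. Two questions are open for you. How high is the climb to this saddle point? And how does that number move when the level is changed?

One convention comes before the energies: barriers are counted from the minimum at the reactant end of the path; unless something else is named they are given in electronic energy, in the gas phase, at B3LYP-D3(BJ)/def2-SVP.

Now to the climb itself. For this ring closure the calculation gives a barrier of 40.0 kcal/mol in electronic energy above the minimum at the reactant end of the path at B3LYP-D3(BJ)/def2-SVP in the gas phase. Take away the dispersion term and you have a barrier of 40.8 kcal/mol in electronic energy above the minimum at the reactant end of the path at B3LYP/def2-SVP//B3LYP-D3(BJ)/def2-SVP in the gas phase. The next level in the row gives a barrier of 39.3 kcal/mol in electronic energy above the minimum at the reactant end of the path at M06-2X/def2-TZVP//B3LYP-D3(BJ)/def2-SVP in the gas phase. The fourth level gives a barrier of 38.1 kcal/mol in electronic energy above the minimum at the reactant end of the path at ωB97M-V/def2-TZVP//B3LYP-D3(BJ)/def2-SVP in the gas phase.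

What about the energy between the two ends of the path? The calculation gives a reaction energy of 15.4 kcal/mol in electronic energy between the minima at the two ends of the path at B3LYP-D3(BJ)/def2-SVP in the gas phase. Next comes a reaction energy of 16.1 kcal/mol in electronic energy between the minima at the two ends of the path at B3LYP/def2-SVP//B3LYP-D3(BJ)/def2-SVP in the gas phase. After that you find a reaction energy of 10.1 kcal/mol in electronic energy between the minima at the two ends of the path at M06-2X/def2-TZVP//B3LYP-D3(BJ)/def2-SVP in the gas phase. The row closes with a reaction energy of 8.0 kcal/mol in electronic energy between the minima at the two ends of the path at ωB97M-V/def2-TZVP//B3LYP-D3(BJ)/def2-SVP in the gas phase.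

Now the shifts of the barrier, in the same order. As for the dispersion term, at B3LYP-D3(BJ)/def2-SVP, in electronic energy, the D3(BJ) dispersion term moves the barrier, counted from the minimum at the reactant end of the path, by 0.8 kcal/mol, which counts as about the same. For the next level, going from B3LYP-D3(BJ)/def2-SVP to M06-2X/def2-TZVP//B3LYP-D3(BJ)/def2-SVP, in electronic energy in the gas phase, moves the barrier, counted from the minimum at the reactant end of the path, by 0.7 kcal/mol, which counts as about the same. And for the fourth, going from B3LYP-D3(BJ)/def2-SVP to ωB97M-V/def2-TZVP//B3LYP-D3(BJ)/def2-SVP, in electronic energy in the gas phase, lowers the barrier, counted from the minimum at the reactant end of the path, by 1.9 kcal/mol.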